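`C/[N+:9]([O-:4])=[CH:1]/C#N.C[N:2]=[CH2:3]`

Two bonds have to be made in this step, C1-N2 and O4-C3, and the change as a whole is drawn as `C/[N+:9]([O-:4])=[CH:1]/C#N.C[N:2]=[CH2:3]>>C[N:9]1[O:4][CH2:3][N:2](C)[C@@H:1]1C#N`. As drawn, from left to right, this step is a 1,3-dipolar cycloaddition of a nitrone to an imine. The nitrone `C/[N+:9]([O-:4])=[CH:1]/C#N` has C1 double-bonded to N9; C1 also carries the cyano group and a hydrogen, and N9 carries a methyl group and O4, with a formal positive charge on N9 and a formal negative charge on O4. The imine `C[N:2]=[CH2:3]` has N2 double-bonded to the methylene carbon C3, and N2 carries a methyl group. The product `C[N:9]1[O:4][CH2:3][N:2](C)[C@@H:1]1C#N` holds a five-membered ring that runs from N9 through O4, C3, N2 and C1 back to N9. In that ring the new bond C1-N2 links the nitrone carbon to the imine nitrogen, and the new bond O4-C3 links the nitrone oxygen to the methylene carbon. C1-N9 drops to a single bond, and N2-C3 drops to a single bond. N9-O4 is drawn single on both sides, and the formal charges of the nitrone are absent from the product. The cyano group stays on C1, and both methyl groups stay on their nitrogens.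

The reacting atoms of the transition state form a ring of five atoms, and it is the endo one: the methyl group on N2 points to the side of the dipole's middle atom, N9. The path runs in one stage. Two conventions hold from here on. Unless something else is named, barriers are counted from the complex of the two partners and given in electronic energy, in the gas phase, at B3LYP-D3(BJ)/def2-SVP. In addition, the charges are IAO charges and the bond orders are of Wiberg's kind, in the IAO basis.

The pairs to watch are C1 with N2 and O4 with C3. Once 2% of the stretch of the path in which the bonds change lies behind, the electronic energy at B3LYP-D3(BJ)/def2-SVP in the gas phase has come to 4.5 kcal/mol above the complex of the two partners; C1-N2 measures 2.54 Å (bond order 0.06), O4-C3 measures 2.48 Å (0.07). Where does the transition state lie? The transition state comes at 49% of the stretch of the path in which the bonds change. How high does it stand? The climb comes out as a 16.8 kcal/mol barrier at B3LYP-D3(BJ)/def2-SVP in the gas phase, in electronic energy, above the complex of the two partners, and beside it stands a 17.9 kcal/mol barrier at ωB97M-V/def2-TZVP//B3LYP-D3(BJ)/def2-SVP in the gas phase, in electronic energy, above the complex of the two partners. How far have the two forming bonds changed at that saddle point? At the transition state the two forming bonds stand, on average, at 42% of their change in bond order; under 40% counts as early and over 60% as late, so it is central; the per cent of the stretch measures something else, the place on the way.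

The same pairs, C1 with N2 and O4 with C3, are the ones to read at the next point. Once 97% of the stretch of the path in which the bonds change lies behind, the electronic energy at B3LYP-D3(BJ)/def2-SVP in the gas phase has come to 5.9 kcal/mol below the complex of the two partners; C1-N2 measures 1.47 Å (bond order 0.96), O4-C3 measures 1.56 Å (0.84). The point at 97% of that stretch is not the path's end: its energy stands 5.2 kcal/mol above the minimum at the product end of the path. Overall, the calculation gives a reaction energy of -11.1 kcal/mol at B3LYP-D3(BJ)/def2-SVP in the gas phase, in electronic energy, between the minima at the two ends of the path.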